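Look at the two molecules on the board, `O=C1CC[N+:9](=[CH2:2])[N-:1]1` and `CCO[C:7]#[CH:3]`. What sits on or next to the reacting atoms? In the ring molecule, C2 is a bare methylene end, doubly bonded to N9, which carries the plus charge. N9 is bonded to N1, which carries the minus charge and stands next to the ring carbonyl. You can count a five-membered ring there, with the methylene hanging outside it. In the other molecule, C7 carries the ethoxy group through its oxygen, C3 carries a hydrogen, and a triple bond joins the two. You therefore have two ends on each side: C2 and N1 in the ring molecule, C3 and C7 in the alkyne.

How can these ends meet? There are two ways, and each makes two bonds. On the path called substituted carbon at carbon, C2-C7 and N1-C3 form: `O=C1CC[N+:9](=[CH2:2])[N-:1]1.CCO[C:7]#[CH:3]>>CCO[C:7]1=[CH:3][N:1]2C(=O)CC[N:9]2[CH2:2]1`. On the path called substituted carbon at nitrogen, C2-C3 and N1-C7 form: `O=C1CC[N+:9](=[CH2:2])[N-:1]1.CCO[C:7]#[CH:3]>>CCO[C:7]1=[CH:3][CH2:2][N:9]2CCC(=O)[N:1]21`. Each product, `CCO[C:7]1=[CH:3][N:1]2C(=O)CC[N:9]2[CH2:2]1` and `CCO[C:7]1=[CH:3][CH2:2][N:9]2CCC(=O)[N:1]12`, has two five-membered rings sharing a nitrogen-nitrogen bond. On both paths C2-N9 drops to a single bond and C7-C3 ends up as a double bond. What differs is the neighbour of the ethoxy-bearing carbon: C7 is bonded to C2 in one product and to N1 in the other.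

What should you expect from these structures? The forecaster reasoned that the ethoxy oxygen would push electron density onto C3. That would make C3 the nucleophilic end of the alkyne. C2 should be the electrophilic end of the dipole. The forecaster reasoned that C3 should pair with C2 and C7 with N1. It thought that the oxygen should also stabilise positive charge on C7. The forecaster argued that the rival pairing would be a mismatch at both ends. The forecaster expected that the substituted carbon at nitrogen path would have the lower barrier. It judged that this electronic matching should set the size of the gap between the two barriers.

Unless something else is named, barriers are counted from the separated molecules and given in electronic energy, in the gas phase, at ωB97M-V/def2-TZVP//B3LYP-D3(BJ)/def2-SVP. The blind forecast that the substituted carbon at nitrogen path would have the lower barrier holds: the barrier in electronic energy above the separated molecules at ωB97M-V/def2-TZVP//B3LYP-D3(BJ)/def2-SVP in the gas phase on the substituted carbon at nitrogen path, 5.8 kcal/mol, is lower than that on the substituted carbon at carbon path, 10.1 kcal/mol. How wide is the gap? The barrier in electronic energy above the separated molecules at ωB97M-V/def2-TZVP//B3LYP-D3(BJ)/def2-SVP in the gas phase of the substituted carbon at nitrogen path lies 4.3 kcal/mol below that of the substituted carbon at carbon path. On its size, the blind forecast of 5.0 kcal/mol for the gap by which the substituted carbon at nitrogen path would lie below the other, both barriers taken in electronic energy above the separated molecules at ωB97M-V/def2-TZVP//B3LYP-D3(BJ)/def2-SVP in the gas phase, came out 0.7 kcal/mol too large, which counts as a hit. The substituted carbon at nitrogen path is favoured over the substituted carbon at carbon path, of the paths computed.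

Now look inside the two saddle points. By bond order is meant the Wiberg bond order in the IAO basis, at B3LYP-D3(BJ)/def2-SVP. How far apart are the reacting atoms? The optimised structure has 2.16 Å for C2-C7 and 2.36 Å for N1-C3 at the transition state of the substituted carbon at carbon path. And how far has each bond come? C2-C7 stands at 32% of its change in bond order, and N1-C3 stands at 22% of its change in bond order.

What do you find on the rival path? The optimised structure there has 2.12 Å for C2-C3 and 2.58 Å for N1-C7 at the transition state of the substituted carbon at nitrogen path. Its bond orders tell you this: C2-C3 stands at 35% of its change in bond order, and N1-C7 stands at 14% of its change in bond order. At the transition state of the substituted carbon at nitrogen path, C2-C3 is further along than N1-C7. And where do the saddle points stand along their paths? The transition state is early in both paths.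

What about the two products? The reaction energy in electronic energy between the separate, relaxed molecules of the two sides at ωB97M-V/def2-TZVP//B3LYP-D3(BJ)/def2-SVP in the gas phase on the substituted carbon at carbon path, -66.1 kcal/mol, and that on the substituted carbon at nitrogen path, -65.9 kcal/mol, are about the same. One last look at the two barriers: the barrier in electronic energy above the separated molecules at B3LYP-D3(BJ)/def2-SVP in the gas phase on the substituted carbon at carbon path, 6.1 kcal/mol, is higher than that on the substituted carbon at nitrogen path, -0.3 kcal/mol.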